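Two bonds have to form in `CC(=O)/[CH:2]=[N+:8](/C)[O-:1].COC[C:7](C)=[CH2:9]>>COC[C@@:7]1(C)[C@H:2](C(C)=O)[N:8](C)[O:1][CH2:9]1`: C2-C7 and O1-C9. As drawn, C2-N8 drops to a single bond, and C7-C9 drops to a single bond. The step drawn here, read from left to right, is a 1,3-dipolar cycloaddition of a nitrone to an alkene.

On the left, O1 carries the formal negative charge and N8 the formal positive charge. N8 also bears a methyl group, and C2 bears an acetyl group and one hydrogen. In the alkene, C7 bears a methyl group and a methoxymethyl group, and C9 is a methylene end. On the right, O1, N8, C2, C7 and C9 stand in a ring of five atoms as drawn, both formal charges are gone, and C7 is bonded to four carbons.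

The saddle point and the minima on both sides were optimised at B3LYP-D3(BJ)/def2-SVP in gas phase. At this saddle point the reacting atoms form a ring of five atoms, and the structure is exo, with the acetyl carbonyl group s-trans to the C2-N8 double bond. Every other level named below is a single point on those geometries. How high does this saddle point stand above the separated molecules, and how far does that number differ from one level to another?

Unless the sentence names something else, read every energy as electronic energy at B3LYP-D3(BJ)/def2-SVP in the gas phase and every barrier as measured from the separated molecules.

Two of the single-point levels keep the functional of the geometry's level and change the basis set. With B3LYP-D3(BJ)/def2-SVP as the reference, B3LYP-D3(BJ)/6-31G(d)//B3LYP-D3(BJ)/def2-SVP moves the barrier, counted from the separated molecules, by no more than 0.2 kcal/mol, in electronic energy in the gas phase: the two values count as about the same. With B3LYP-D3(BJ)/def2-SVP as the reference, B3LYP-D3(BJ)/def2-TZVP//B3LYP-D3(BJ)/def2-SVP gives a barrier, counted from the separated molecules, that is 6.6 kcal/mol higher, in electronic energy in the gas phase.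

The remaining two levels carry other functionals, on the basis set of the level just named. With B3LYP-D3(BJ)/def2-SVP as the reference, M06-2X/def2-TZVP//B3LYP-D3(BJ)/def2-SVP gives a barrier, counted from the separated molecules, that is 6.7 kcal/mol higher, in electronic energy in the gas phase. With B3LYP-D3(BJ)/def2-SVP as the reference, ωB97X-D/def2-TZVP//B3LYP-D3(BJ)/def2-SVP gives a barrier, counted from the separated molecules, that is 8.7 kcal/mol higher, in electronic energy in the gas phase.

For the barriers themselves, one set of structures, the saddle point and the minima on both sides as optimised at B3LYP-D3(BJ)/def2-SVP, gives a barrier in electronic energy above the separated molecules in the gas phase of 9.3 kcal/mol at B3LYP-D3(BJ)/def2-SVP, 9.5 kcal/mol at B3LYP-D3(BJ)/6-31G(d), 15.9 kcal/mol at B3LYP-D3(BJ)/def2-TZVP, 16.0 kcal/mol at M06-2X/def2-TZVP and 18.0 kcal/mol at ωB97X-D/def2-TZVP.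

Now the two sides of the step, product against reactants, taken in that order of levels. The geometry's own level gives a reaction energy of -27.3 kcal/mol between the separate, relaxed molecules of the two sides, in electronic energy at B3LYP-D3(BJ)/def2-SVP in the gas phase. Next in the order comes a reaction energy of -28.0 kcal/mol between the separate, relaxed molecules of the two sides, in electronic energy at B3LYP-D3(BJ)/6-31G(d)//B3LYP-D3(BJ)/def2-SVP in the gas phase. Then the calculation has a reaction energy of -19.2 kcal/mol between the separate, relaxed molecules of the two sides, in electronic energy at B3LYP-D3(BJ)/def2-TZVP//B3LYP-D3(BJ)/def2-SVP in the gas phase. The first of the other functionals brings a reaction energy of -30.2 kcal/mol between the separate, relaxed molecules of the two sides, in electronic energy at M06-2X/def2-TZVP//B3LYP-D3(BJ)/def2-SVP in the gas phase. The series ends with a reaction energy of -27.9 kcal/mol between the separate, relaxed molecules of the two sides, in electronic energy at ωB97X-D/def2-TZVP//B3LYP-D3(BJ)/def2-SVP in the gas phase.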